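Student: When someone quotes the barrier for this formate elimination, which number do they mean?

Tutor: Begin with the structure, `CC[C@@H:9](C)[CH2:6][O:4][CH:5]=[O:2]`. C9 carries an ethyl group, a methyl group, the hydrogen H9 and the methylene carbon C6. C6 is joined through O4 to the formyl carbon C5, and C5 bears the carbonyl oxygen O2. To reach `[CH2:6]=[C:9](C)CC` and `[O:4]=[CH:5][OH:2]`, H9-O2 forms, while H9-C9 breaks and C6-O4 breaks. C9-C6 rises to a double bond, O4-C5 rises to a double bond, and C5-O2 drops to a single bond. The reacting atoms close a ring of six at the transition state.

From the structures alone, the forecaster reasoned that the branched centre next to C6 should ease the departure of the oxygen. It thought that the primary carbon C6 would let go of its oxygen reluctantly, and it expected no further help from the formyl group. The forecaster concluded that the barrier would be the usual one for an ester elimination at a primary carbon, somewhat reduced by the branching. For the reaction energy, the forecaster argued that the bonds given up and the bonds obtained should roughly balance, with the disubstituted alkene expected to help somewhat, so that the products would lie slightly above the ester.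

Now we need a convention: the level is ωB97M-V/def2-TZVP//B3LYP-D3(BJ)/def2-SVP in the gas phase and the energies are given in electronic energy, unless something else is named; a barrier is counted from the reactant at its lowest located minimum. For this saddle point the calculation finds a barrier in electronic energy above the reactant at its lowest located minimum at ωB97M-V/def2-TZVP//B3LYP-D3(BJ)/def2-SVP in the gas phase that comes to 54.3 kcal/mol. On the height of the climb, the blind forecast of 46.0 kcal/mol for the barrier in electronic energy above the reactant at its lowest located minimum at ωB97M-V/def2-TZVP//B3LYP-D3(BJ)/def2-SVP in the gas phase was 8.3 kcal/mol too low. The two sides are separated by a reaction energy of 15.2 kcal/mol in electronic energy between the separate, relaxed molecules of the two sides at ωB97M-V/def2-TZVP//B3LYP-D3(BJ)/def2-SVP in the gas phase. The blind forecast of 6.0 kcal/mol for the reaction energy in electronic energy between the separate, relaxed molecules of the two sides at ωB97M-V/def2-TZVP//B3LYP-D3(BJ)/def2-SVP in the gas phase was 9.2 kcal/mol too low.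

That was the bare electronic number, and other kinds of energy stand beside it. Zero-point energy is the vibrational energy that a molecule keeps even in its lowest vibrational state. For that correction, going from electronic energy to electronic energy with zero-point energy at B3LYP-D3(BJ)/def2-SVP in the gas phase lowers the barrier, counted from the reactant at its lowest located minimum, by 5.0 kcal/mol. Moving on to thermal terms, going from electronic energy to enthalpy at B3LYP-D3(BJ)/def2-SVP in the gas phase lowers the barrier, counted from the reactant at its lowest located minimum, by 4.8 kcal/mol. With the harmonic free energy one obtains a barrier in free energy (harmonic, 1 atm) above the reactant at its lowest located minimum at ωB97M-V/def2-TZVP//B3LYP-D3(BJ)/def2-SVP in the gas phase that comes to 49.4 kcal/mol. When the low modes are treated after Grimme, the result is a barrier in free energy (low modes after Grimme, 1 atm) above the reactant at its lowest located minimum at ωB97M-V/def2-TZVP//B3LYP-D3(BJ)/def2-SVP in the gas phase that comes to 49.3 kcal/mol. Changing the standard state leaves us with a barrier in free energy (harmonic, 1 M) above the reactant at its lowest located minimum at ωB97M-V/def2-TZVP//B3LYP-D3(BJ)/def2-SVP in the gas phase that comes to 49.4 kcal/mol.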